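`C[CH:2]=[N+:4]=[N-:3].CC[C:8]#[C:9]C(=O)OC`

C2-C8 and N3-C9 are the two bonds to look for in this reaction: `C[CH:2]=[N+:4]=[N-:3].CC[C:8]#[C:9]C(=O)OC>>CC[C:8]1=[C:9](C(=O)OC)[N:3]=[N:4][C@H:2]1C`.

The step drawn here, read from left to right, is a 1,3-dipolar cycloaddition of a diazo compound to an alkyne.

What stands on the left? One molecule is diazoethane. Its C2 carries one hydrogen and a methyl group and is doubly bonded to N4, which in turn is bonded to the terminal N3. N4 bears the formal positive charge and N3 the formal negative one. The other molecule is an alkyne, with C8-C9 as its triple bond, an ethyl group on C8 and a methyl ester group on C9.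

What stands on the right? There is one molecule, free of formal charges, built on a ring of five atoms: C2, N4, N3, C9 and C8, in that order.

Which bonds are new, and which are gone? C2-C8 forms between the methyl-bearing carbon and the ethyl-bearing carbon. N3-C9 forms between the terminal nitrogen and the ester-bearing carbon. No pair of atoms bonded on the left is parted on the right. C2-N4 drops to a single bond, and C8-C9 drops to a double bond.

What surrounds C2 on the right? Its four neighbours are hydrogen, the methyl carbon, N4 and C8, and the drawing gives this stereocentre one configuration.

By reaction energy is meant the difference between the separate, relaxed molecules of the two sides; electronic energies in the gas phase are used throughout; the geometries come from B3LYP-D3(BJ)/def2-SVP and stay the same at both levels.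

The reaction energy of this step is -49.8 kcal/mol at B3LYP/def2-SVP, -58.3 kcal/mol at B3LYP-D3(BJ)/def2-SVP: the reaction energy shifts by -8.5 kcal/mol.

Among the 479 steps counted for this class, the shift has a median of -7.3 kcal/mol, eight of ten from -9.5 kcal/mol to -5.5 kcal/mol; this step, one of those counted, lies inside that span.

On a further step of the class, its reaction energy at B3LYP/def2-SVP less 7.3 kcal/mol stands for the one at B3LYP-D3(BJ)/def2-SVP, give or take 2.2 kcal/mol, as far as that span reaches from the median; what the margin covers is the shift's spread among the counted steps, not the error of either level.

For this step the rule yields -49.8 kcal/mol less 7.3 kcal/mol, that is -57.1 kcal/mol; the value computed at B3LYP-D3(BJ)/def2-SVP is -58.3 kcal/mol, 1.2 kcal/mol away, inside the margin.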